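The bonds to be made in `C[C:8](C)=[C:9]=O.O=[C:2]=[CH:7]C(F)(F)F>>C[C:8]1(C)[C:9](=O)[C@@H:7](C(F)(F)F)[C:2]1=O` are C8-C2 and C9-C7. C8-C9 drops to a single bond, C7-C2 drops to a single bond, and no bond is lost outright.

The step drawn here, read from left to right, is a [2+2] cycloaddition of two ketenes to a cyclobutane-1,3-dione.

What are the two molecules on the left? One ketene, `C[C:8](C)=[C:9]=O`, has C8 doubly bonded to C9, and C9 doubly bonded to its oxygen. The other ketene, `O=[C:2]=[CH:7]C(F)(F)F`, has C7 doubly bonded to C2, and C2 doubly bonded to its oxygen.

What sits at the reacting atoms? C8 carries two methyl groups. C7 carries one hydrogen and the trifluoromethyl group. C9 and C2 each carry an oxygen and nothing else beyond their carbon neighbours.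

What stands on the right? The single product, `CC1(C)C(=O)C(C(F)(F)F)C1=O`, has a ring of four carbon atoms.

How do the two ketenes meet in that ring? Each new bond joins the carbonyl carbon of one ketene to the substituted end of the other: C2 meets C8, and C9 meets C7. C9 and C2 stand across the ring from each other, as do C8 and C7. The labelled product is drawn with a stereo mark at C7, but C7 is not a stereocentre, as only the labels tell C9 and C2 apart.

One set of geometries, optimised at B3LYP-D3(BJ)/def2-SVP, serves both levels; reaction energies are differences between the separate, relaxed molecules of the two sides; the energies are electronic, in the gas phase. At B3LYP-D3(BJ)/def2-SVP this step's reaction energy is -29.9 kcal/mol; at B3LYP-D3(BJ)/def2-TZVP it is -21.9 kcal/mol; that is a shift of +8.0 kcal/mol. Among the 52 steps counted for this class, the median shift is +6.9 kcal/mol, with eight of ten between +6.0 kcal/mol and +8.0 kcal/mol; this step is among those counted and lies at the upper end of that span. As to a further step of the class, the estimate of the reaction energy at B3LYP-D3(BJ)/def2-TZVP is the value at B3LYP-D3(BJ)/def2-SVP plus 6.9 kcal/mol, with a margin of 1.1 kcal/mol, that span's farthest reach from its median; it is the shift's spread that the margin measures: how near either level comes to the true value is another matter. On this step: -29.9 kcal/mol plus 6.9 kcal/mol gives -23.0 kcal/mol; the value computed at B3LYP-D3(BJ)/def2-TZVP is -21.9 kcal/mol; the difference, 1.1 kcal/mol, is inside the margin. With the geometries unchanged, a better level, ωB97M-V/def2-TZVP, gives this step a reaction energy of -29.1 kcal/mol.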